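`COC(=O)[C:6]1=[CH:4][CH:7]=[CH:5]C1.C[CH:3]=[O:2]>>COC(=O)[C@:6]12C[C@H:5]([CH:7]=[CH:4]1)[C@H:3](C)[O:2]2`

`COC(=O)[C:6]1=[CH:4][CH:7]=[CH:5]C1.FC(F)(F)[CH:3]=[O:2]>>COC(=O)[C@@:6]12C[C@@H:5]([CH:7]=[CH:4]1)[C@@H:3](C(F)(F)F)[O:2]2`

Taken from left to right as drawn, the one reaction is a hetero-Diels-Alder reaction of a diene with a heterodienophile and so is the other.

The single change between the two structures stands on C3: the methyl member has a methyl group there, the trifluoromethyl member a trifluoromethyl group. On the left-hand side of each reaction, two separate molecules are drawn. One of them is common to both members: a five-membered carbon ring with the double bonds C4-C6 and C5-C7, a methylene group joining C5 to C6, and an ester group on C6. The other is an aldehyde with a double bond C3-O2, acetaldehyde in the methyl member and trifluoroacetaldehyde in the trifluoromethyl member. On the right-hand side of each reaction stands a single bicyclic molecule. In both members two bonds form, C5-C3 and C6-O2, and no link between two atoms is lost outright. C3-O2, C4-C6 and C5-C7 each drop to a single bond, and C7-C4 rises to a double bond. The new ring holds six atoms: C3, O2, C6, C4, C7 and C5, and the methylene group bridges C5 and C6 across it. The changed group sits directly on an atom whose bonds change, on both sides of the reaction. On the left-hand side, C3 bears it alongside a hydrogen and the double bond to O2; on the right-hand side, C3 bears it alongside a hydrogen, the single bond to O2 and the new bond to C5.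

The structures of reactants and products were optimised once, in the gas phase, and both media use them; what is compared throughout is the electronic reaction energy at B3LYP-D3(BJ)/def2-SVP; for both members the reaction energy is taken between the separate, relaxed molecules of the two sides, right-hand side less left-hand side; two reaction energies within 1.0 kcal/mol of each other are too close to call; otherwise the more negative one is named as the lower.

In the gas phase the reaction energy of the methyl member is -2.1 kcal/mol and that of the trifluoromethyl member -11.3 kcal/mol; the difference comes to 9.2 kcal/mol, and the lower value belongs to the trifluoromethyl member.

Taken in a conductor-like polarizable continuum model of acetonitrile, the reaction energy is 0.5 kcal/mol in the methyl member's case and -10.1 kcal/mol in the trifluoromethyl member's; the difference comes to 10.6 kcal/mol, and the lower value belongs to the trifluoromethyl member.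

The trifluoromethyl member's reaction energy less the methyl member's equals the energy of an exchange on paper, in which the trifluoromethyl member's reaction runs forwards and the methyl member's backwards.

On going from the gas phase to the conductor-like model of acetonitrile the reaction energy of the methyl member shifts by +2.6 kcal/mol, the one of the trifluoromethyl member by +1.2 kcal/mol; with its sign, the difference is -9.2 kcal/mol before and -10.6 kcal/mol after the change, 1.4 kcal/mol apart.

The count for this class covers 479 pairs built from 470 reactions: a pair's difference changes by a median of 0.6 kcal/mol, against 2.1 kcal/mol for a reaction energy alone, both as sizes; in eight pairs out of ten the change is 1.3 kcal/mol or less; 337 pairs can be ranked in the gas phase, and in the conductor-like model of acetonitrile the ranking is unchanged in 318, reversed in 1 and lost, as too close, in 18; this pair was itself counted.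

Looking ahead to the next pair of this class, the difference in the gas phase serves as the estimate in the conductor-like model of acetonitrile, to within 1.3 kcal/mol eight times out of ten; the lower member stays the lower in 318 of 337 pairs that can be ranked; the 0.6 kcal/mol of a difference compares with 2.1 kcal/mol for a reaction energy on its own: at least double; the accuracy of the continuum model is not what these counts test.

Carried over unchanged, this pair's difference would be off by 1.4 kcal/mol, outside the 1.3 kcal/mol allowed; and the trifluoromethyl member keeps the lower reaction energy from the gas phase to the conductor-like model of acetonitrile.

How often such an estimate holds was counted on some computed cases of the class; for further cases it may hold less often.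

The gas-phase reaction energies are better taken from ωB97M-V/def2-TZVP, which on the same geometries gives -6.2 kcal/mol for the methyl member and -14.6 kcal/mol for the trifluoromethyl member. In acetonitrile that makes -3.6 kcal/mol for the methyl member, which is downhill, not uphill.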